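The step to read is `O=C[C@H]1C[C@H:3]2[CH:7]=[N:9][C@@H:1]1[N:2]=[N:4]2>>O=C[C@H]1C[CH:3]=[CH:7][N:9]=[CH:1]1.[N:4]#[N:2]`. C1 carries the azo nitrogen N2 and the imine nitrogen N9, and its third neighbour is the ring carbon that bears the aldehyde group. C3 carries the other azo nitrogen N4, the imine carbon C7 and a methylene group. N2 and N4 form a two-atom bridge between C1 and C3, across the six-membered ring that holds C7 and N9. The step drawn here, read from left to right, is a retro-Diels-Alder loss of dinitrogen from the bicyclic adduct of an azine and an alkene. Two bonds break, C3-N4 and N2-C1. C3-C7 rises to a double bond, C1-N9 rises to a double bond, N2-N4 rises to a triple bond and N9-C7 drops to a single bond, while N2 and N4 leave as dinitrogen.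

From the structures one would expect the two breaking bonds to differ. The forecaster reasoned that the lone pair on N9 could feed the emptying orbital at C1 as N2-C1 stretched. C3 would have no such lone pair beside it, so stretching N2-C1 should be cheaper than stretching C3-N4. The forecaster concluded that N2-C1 would lead C3-N4 along the path. A single stage was expected, because dinitrogen should be a good enough leaving group for the second bond to go without a pause. The forecaster argued that a strongly exothermic loss of dinitrogen should have an early transition state. The height of the barrier was guessed from azo bridges in comparable bicycles, and the forecaster argued that the lone pair beside C1 should put it toward the lower end of that range.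

For the path that runs from here, energies are given in electronic energy at B3LYP-D3(BJ)/def2-SVP in the gas phase, unless something else is named, and a barrier is counted from the minimum at the reactant end of the path. The bond orders are of Wiberg's kind, in the IAO basis and the charges are IAO charges. The bonds to follow are C3-N4 and N2-C1. At 5% of the stretch of the path in which the bonds change the electronic energy at B3LYP-D3(BJ)/def2-SVP in the gas phase is 2.3 kcal/mol above the minimum at the reactant end of the path, with C3-N4 at 1.62 Å (bond order 0.84), N2-C1 at 1.59 Å (0.85).

Where does the transition state lie? The transition state comes at 27% of the stretch of the path in which the bonds change. How high is the barrier? The calculation gives a barrier in electronic energy above the minimum at the reactant end of the path at ωB97M-V/def2-TZVP//B3LYP-D3(BJ)/def2-SVP in the gas phase that comes to 11.4 kcal/mol. The climb on the path itself comes out as a barrier in electronic energy above the minimum at the reactant end of the path at B3LYP-D3(BJ)/def2-SVP in the gas phase that comes to 7.7 kcal/mol. The blind forecast of 24.0 kcal/mol for the barrier in electronic energy above the minimum at the reactant end of the path at B3LYP-D3(BJ)/def2-SVP in the gas phase was 16.3 kcal/mol too high.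

Turning to C3-N4 and N2-C1 once more, at 27% of the stretch of the path in which the bonds change the electronic energy at B3LYP-D3(BJ)/def2-SVP in the gas phase is 7.7 kcal/mol above the minimum at the reactant end of the path, with C3-N4 at 1.86 Å (bond order 0.56), N2-C1 at 1.80 Å (0.59). The point at 27% of that stretch is not the path's end: its energy stands 39.5 kcal/mol above the minimum at the product end of the path. The step has a -31.8 kcal/mol reaction energy in electronic energy between the minima at the two ends of the path at B3LYP-D3(BJ)/def2-SVP in the gas phase.

Do C3-N4 and N2-C1 change together or one after the other? C3-N4 and N2-C1 are about equally far along at the transition state. Along the stretch, C3-N4 is half changed at 34% of the stretch of the path in which the bonds change. For the second bond, N2-C1 is half changed at 36% of that stretch. As to the sequence, the blind forecast that N2-C1 would change before C3-N4 along the path stays open: the calculation does not settle it. The blind forecast that the transition state would be early holds: the two breaking bonds have made 39% of their change in bond order at the transition state, on average: by that measure (under 40% early, over 60% late) it is early; where it lies on the way, in per cent of the stretch, is another measure. For the shape of the path, the blind forecast that the path would run in one stage holds: the path has a single stage.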